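In `CCC[S:8]CCC.C[C:3](=[O:5])[O:7][OH:1]>>CCC[S:8](CCC)=[O:1].C[C:3]([OH:5])=[O:7]` we have to make S8-O1 and H1-O5, and we have to break O1-H1 and O1-O7. Let us look at what that asks of the peracid. O1 parts from O7 and ends up on S8. H1 parts from O1 and ends up on O5. In the drawn structures C3-O5 drops to a single bond, and O7-C3 rises to a double bond. The step drawn here, read from left to right, is an oxidation of a sulfide or thiophene at sulfur by a peracid. The barrier is computed for the neutral sulfide and the neutral peracid in the gas phase, so it gives no rate, and this step alone does not show how a sulfide compares with its sulfoxide.

We have the saddle point and the minima on both sides of it optimised at B3LYP-D3(BJ)/def2-SVP. Every other level we take up here is a single point on those geometries. So two questions go on the board. How far does the barrier differ from level to level? And how far does the reaction energy differ? Our convention for all that comes next: unless something else is named, an energy here is an electronic energy at B3LYP-D3(BJ)/def2-SVP in the gas phase and a barrier is counted from the separated molecules.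

Let us take the shifts one level at a time, before we write down any barrier. We begin by keeping the basis set and exchanging the functional. Set against B3LYP-D3(BJ)/def2-SVP, PBE0-D3(BJ)/def2-SVP//B3LYP-D3(BJ)/def2-SVP raises the barrier, counted from the separated molecules, by 3.9 kcal/mol; both barriers are in electronic energy in the gas phase. Now we take a different functional and a different basis set. Set against B3LYP-D3(BJ)/def2-SVP, ωB97X-D/6-311+G(d,p)//B3LYP-D3(BJ)/def2-SVP raises the barrier, counted from the separated molecules, by 8.7 kcal/mol; both barriers are in electronic energy in the gas phase. Then we keep that new functional and exchange the basis set once again. Set against B3LYP-D3(BJ)/def2-SVP, ωB97X-D/def2-TZVP//B3LYP-D3(BJ)/def2-SVP raises the barrier, counted from the separated molecules, by 11.1 kcal/mol; both barriers are in electronic energy in the gas phase.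

Now for the barriers themselves, in the same order, starting from the level of the geometry. There we write down a barrier that comes to 3.0 kcal/mol above the separated molecules, in electronic energy at B3LYP-D3(BJ)/def2-SVP in the gas phase. Our first single-point level gives a barrier that comes to 6.9 kcal/mol above the separated molecules, in electronic energy at PBE0-D3(BJ)/def2-SVP//B3LYP-D3(BJ)/def2-SVP in the gas phase. The second brings a barrier that comes to 11.7 kcal/mol above the separated molecules, in electronic energy at ωB97X-D/6-311+G(d,p)//B3LYP-D3(BJ)/def2-SVP in the gas phase. The third shows a barrier that comes to 14.1 kcal/mol above the separated molecules, in electronic energy at ωB97X-D/def2-TZVP//B3LYP-D3(BJ)/def2-SVP in the gas phase.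

That leaves our second question, the two ends of the step, with `CCCS(=O)CCC` and `CC(=O)O` on the right. We start again from the level of the geometry, which gives a reaction energy that comes to -31.0 kcal/mol between the separate, relaxed molecules of the two sides, in electronic energy at B3LYP-D3(BJ)/def2-SVP in the gas phase. The first single-point level brings a reaction energy that comes to -31.6 kcal/mol between the separate, relaxed molecules of the two sides, in electronic energy at PBE0-D3(BJ)/def2-SVP//B3LYP-D3(BJ)/def2-SVP in the gas phase. The second shows a reaction energy that comes to -34.4 kcal/mol between the separate, relaxed molecules of the two sides, in electronic energy at ωB97X-D/6-311+G(d,p)//B3LYP-D3(BJ)/def2-SVP in the gas phase. For the third we write down a reaction energy that comes to -44.5 kcal/mol between the separate, relaxed molecules of the two sides, in electronic energy at ωB97X-D/def2-TZVP//B3LYP-D3(BJ)/def2-SVP in the gas phase.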